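`CC(C)S(=O)(=O)[N:9]=[S@:4](C)[CH2:6][CH3:8]`

As drawn, the sulfur atom S4 of the reactant carries a methyl group and an ethyl group, and its double bond runs to N9, which bears an isopropylsulfonyl group. The ethyl group is attached through its methylene carbon C6, and its terminal methyl carbon C8 holds H8 among three hydrogens. S4 is drawn with a defined configuration. The reaction reads `CC(C)S(=O)(=O)[N:9]=[S@:4](C)[CH2:6][CH3:8]>>[CH2:8]=[CH2:6].CC(C)S(=O)(=O)[NH:9][S:4]C`. The step drawn here, read from left to right, is a syn elimination of a sulfilimine over five centres, the nitrogen taking the beta hydrogen, giving an alkene and a sulfenamide. The single reactant `[CH3:8][CH2:6][S@@:4](C)=[N:9]S(=O)(=O)C(C)C` gives two products, ethene `[CH2:8]=[CH2:6]` and the sulfenamide `C[S:4][NH:9]S(=O)(=O)C(C)C`. In the reactant's ethyl group, the H8-C8 bond breaks and the C6-S4 bond breaks. C8-C6 rises to a double bond, which gives ethene, with two hydrogens on each carbon. H8-N9 forms, and N9 now bears the former H8, the sulfonyl group and a sulfur-nitrogen bond drawn single. S4 now bears the methyl group and N9, and the sulfenamide is drawn with no configuration at sulfur.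

Harmonic frequencies, geometries and energies all come from B3LYP-D3(BJ)/def2-SVP, gas phase; both barriers are heights above the reactant at its lowest located minimum; throughout this class one molecule passes through the saddle point. Vibrations keep half a quantum each even at absolute zero: the zero-point energy; its change on the way to the saddle point goes into the barrier. On this step a correction of -3.7 kcal/mol links the electronic barrier, 25.2 kcal/mol, to the barrier with zero-point energy, 21.5 kcal/mol. With 95 of the class's steps counted the median correction is -3.7 kcal/mol; four in five range from -3.9 kcal/mol to -3.5 kcal/mol; the step told here lies inside that range. A margin of 0.2 kcal/mol around the electronic barrier less 3.7 kcal/mol took in at least four in five of these steps: keep it for a further step. For this step the median correction gives 21.5 kcal/mol, the computed barrier 21.5 kcal/mol: a gap of 0.0 kcal/mol, inside the margin. With the geometries unchanged, a better level, ωB97M-V/def2-TZVP, gives this step an electronic barrier of 34.3 kcal/mol.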